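Student: Which bonds change in this step, and how high is its barrier?

Tutor: Start with the groups on the reacting atoms, as drawn in `C=C[CH2:6][N:9](C)[C:8](N)=O>>C=C/[CH:6]=[N:9]\C.N[CH:8]=O`. A class here gathers steps in which the same bonds change; in this step a carbon-hydrogen bond forms, a carbon-hydrogen bond breaks, a carbon-nitrogen bond breaks and a carbon-nitrogen single bond becomes a double bond; its fellow members are steps that start from one molecule, from two public data sets, recomputed here. Of a structure only the changing bonds, and which of them have an atom in common, decide on membership; 10 non-hydrogen atoms is the largest member's size.

Now look at the reactant, `C=C[CH2:6][N:9](C)[C:8](N)=O`, one neutral molecule with N9 at its centre. Three groups sit on N9: a methyl group, the methylene carbon C6 and the carbonyl carbon C8. C6 bears two hydrogens, H6 being one of them, and it stands right next to a vinyl group. C8 bears a doubly bonded oxygen and an amino group, and N9 is its third neighbour. Two bonds break in this step, C6-H6 and N9-C8, and that second break cuts the molecule in two. One bond forms, C8-H6, which hands H6 from one end of the reacting set to the other. C6-N9 rises to a double bond. At the saddle point, C6, H6, C8 and N9 form a ring of four atoms. One product is `C=C/[CH:6]=[N:9]\C`, where C6 bears one hydrogen and the vinyl group, and N9 bears the methyl group beside its new double bond. The other product is formamide, `N[CH:8]=O`, where C8 bears the oxygen, the amino group and now the former H6.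

In this class one molecule passes through the saddle point; level, geometries and harmonic frequencies: B3LYP-D3(BJ)/def2-SVP; an ideal gas, 298.15 K, 1 atm; barriers count from the minimum at the reactant end of the path. Zero-point energy, thermal enthalpy and entropy all change on the way up; the first two changes, and minus the temperature times the third, make the electronic barrier a free energy of activation. For this step the calculation gives 92.3 kcal/mol in electronic energy and 89.5 kcal/mol in free energy: its correction is -2.8 kcal/mol. 83 steps counted for the class: a median correction of -3.5 kcal/mol, four in five between -5.1 kcal/mol and -2.4 kcal/mol; this step's correction lies inside that range. To estimate a further step of this class, take 3.5 kcal/mol off its electronic barrier and expect to be within 1.6 kcal/mol, as for at least four in five counted steps. Tried on this step: 92.3 kcal/mol with 3.5 kcal/mol taken off comes to 88.8 kcal/mol; the calculation gives 89.5 kcal/mol: 0.7 kcal/mol off, inside the margin.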